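How much of the one new carbon-carbon bond exists at the top of the climb, and what does that climb cost? The step as drawn is `CC(C)(C)/[CH:7]=[CH:1]/C(=[OH+])[C:2](Cl)=[CH2:4]>>CC(C)(C)[C@H:7]1[CH2:4][C+:2](Cl)C(O)=[CH:1]1`. The step drawn here, read from left to right, is a Nazarov cyclisation.

Begin with the two sides. On the left stands an open chain with a carbon bearing a protonated oxygen at its centre. To one side of that carbon lies the double bond C1-C7, with a tert-butyl group on C7. To the other side lies the double bond C2-C4, with chlorine on C2 and a methylene end at C4. The product holds a five-membered ring. The one bond drawn as new is C4-C7, and it closes that ring. C4-C2 drops to a single bond, and C1-C7 drops to a single bond, as does the carbon-oxygen bond, while the bond from C1 to the oxygen-bearing carbon rises to a double bond. The drawn positive charge moves from the oxygen to C2, which still bears its chlorine.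

Three things are open. Do the two ends of the new bond differ in charge? How far has that bond come at the transition state, and how far have the two double bonds gone? Where on the path does that point lie?

For the numbers on bonds and atoms, the bond orders are of Wiberg's kind, in the IAO basis and the charges are IAO charges, at B3LYP-D3(BJ)/def2-SVP. The calculation assigns a charge of -0.19 e on C4 at the reactant end of the path and a charge of 0.04 e on C7. The same two atoms then carry a charge of -0.22 e on C4 at the transition state and a charge of 0.00 e on C7.

Now the new bond itself. The optimised saddle-point structure has C4-C7 at 2.13 Å, and its electron sharing appears as C4-C7 with a bond order of 0.42. C4-C7 has made 41% of its change in bond order. In the ring, the same bond stands as C4-C7 at 1.54 Å at the product end of the path.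

What has become of the two drawn double bonds? The calculation places C4-C2 with a bond order of 1.42 at the transition state and C1-C7 with a bond order of 1.33.

As for the position on the path, the transition state is central, and the path has a single stage.

The cost remains. From here on, what follows is electronic energy at M06-2X/def2-TZVP on geometries from B3LYP-D3(BJ)/def2-SVP in the gas phase wherever nothing else is named, with each barrier counted from the minimum at the reactant end of the path. The climb comes out as a barrier in electronic energy above the minimum at the reactant end of the path at M06-2X/def2-TZVP//B3LYP-D3(BJ)/def2-SVP in the gas phase that comes to 16.7 kcal/mol. The step ends with a reaction energy in electronic energy between the minima at the two ends of the path at M06-2X/def2-TZVP//B3LYP-D3(BJ)/def2-SVP in the gas phase that comes to -5.1 kcal/mol.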